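The forecaster could see the structures and the bonds that change; every number of the calculation stayed hidden from it. The step as drawn is `CO/[CH:4]=[CH:8]/COC/[CH:2]=[C:3](\C)[CH:1]=[CH2:5]>>CO[C@H:4]1[CH2:5][CH:1]=[C:3](C)[C@@H:2]2COC[C@@H:8]21`.

The step drawn here, read from left to right, is an intramolecular Diels-Alder reaction.

What can be read off the drawing? The four carbons C5, C1, C3 and C2 form a diene with a methyl group on C3. The other partner is the C4-C8 double bond, with a methoxy group on C4. C8 is tied to C2 through a methylene, an ether oxygen and a second methylene. C5-C4 and C2-C8 form, C1-C3 rises to a double bond, and C5-C1, C3-C2 and C4-C8 drop to single bonds. The product holds a ring of six carbons fused to a five-membered ring containing the oxygen.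

How high should the climb be? The forecaster reasoned that both partners were electron-rich. It thought the alkyl substitution did this for the diene and the methoxy group for the other partner. It expected no strong donor-acceptor pull. It also expected an essentially unactivated barrier, softened only by the tether holding the partners ready.

Which new bond should be the tighter one? The forecaster reasoned that the tether would pull C8 toward C2. It argued that the methoxy group on C4 would make C8 the more nucleophilic carbon. It concluded that C2-C8 would be the tighter bond and that C5-C4 would be the looser one.

Where should the saddle point stand between the two ends? The forecaster judged that both new bonds would still be distant from their final lengths. It pictured the diene as already flattened toward the product geometry. It concluded that the transition state would be central.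

Now the calculation, beginning with the energy. The setting, unless another is named: electronic energy, ωB97M-V/def2-TZVP//B3LYP-D3(BJ)/def2-SVP, the gas phase, with a barrier measured from the reactant at its lowest located minimum. In this setting the path has a single stage, and the saddle point on it has a single imaginary frequency of 475i cm-1. Reaching that saddle point costs a barrier of 32.5 kcal/mol above the reactant at its lowest located minimum, in electronic energy at ωB97M-V/def2-TZVP//B3LYP-D3(BJ)/def2-SVP in the gas phase. The blind forecast of 26.0 kcal/mol for the barrier in electronic energy above the reactant at its lowest located minimum at ωB97M-V/def2-TZVP//B3LYP-D3(BJ)/def2-SVP in the gas phase came out 6.5 kcal/mol too low.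

And the far end of the step? The calculation places it at a -37.9 kcal/mol reaction energy between the reactant and the product, each at its lowest located minimum, in electronic energy at ωB97M-V/def2-TZVP//B3LYP-D3(BJ)/def2-SVP in the gas phase.

What do the two new bonds look like at the saddle point? The optimised structure has C5-C4 at 2.38 Å at the transition state. The forecast of 2.45 Å for C5-C4 came out 0.07 Å too long, which counts as a hit. The second new bond comes in with C2-C8 at 2.14 Å. The forecast of 2.15 Å for C2-C8 came out 0.01 Å too long, which counts as a hit. Once the ring system is complete, the computed path ends with C5-C4 at 1.53 Å at the product end of the path and C2-C8 at 1.54 Å.

How far have the bonds come by then? Bond orders are Wiberg bond orders in the IAO basis and charges are IAO charges, at B3LYP-D3(BJ)/def2-SVP. The two new bonds carry a C5-C4 bond order of 0.31 at the transition state and a C2-C8 bond order of 0.39. Within the four-carbon chain the calculation has a C1-C3 bond order of 1.36, a C5-C1 bond order of 1.54 and a C3-C2 bond order of 1.40. In the other partner comes a C4-C8 bond order of 1.43. C5-C4 has made 31% of its change in bond order, and C2-C8 has made 40% of its change in bond order. On average the two forming bonds stand at 36% of their change in bond order. The blind forecast that the transition state would be central does not hold: the transition state is early.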